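The question is how high the barrier of the step `C[C:3]1=[CH:8]CC[CH:9]=[CH:1]1.CCC[CH:5]=[O:6]>>CCC[C@H:5]1[C@@H:9]2CC[C@@H:8]([C:3](C)=[CH:1]2)[O:6]1` stands and from where that height is counted. In the six-membered ring of the diene, the methyl group sits on C3. C3 is double-bonded to C8, C9 is double-bonded to C1, and the single bond C1-C3 joins the two double bonds. C8 and C9, the two ends of this diene, each carry a hydrogen and a ring methylene. In the aldehyde, C5 carries a propyl group and a hydrogen and is double-bonded to O6. Two bonds form, C9-C5 and C8-O6. C5-O6 drops to a single bond, as do C9-C1 and C3-C8, and C1-C3 rises to a double bond.

As drawn, from left to right, this step is a hetero-Diels-Alder reaction of a diene with a heterodienophile.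

The forecaster reasoned that the propyl chain would pull no electron density from the carbonyl group, which would make the aldehyde a poor partner. The forecaster expected the methyl group on C3 to enrich the diene a little and to help. It reasoned that the ring would spare the diene the conformational cost of an open chain. The forecaster concluded that the addition should still be sluggish, with the saddle point above the separated molecules. The forecaster reasoned that exchanging a carbonyl pi bond and an alkene pi bond for a carbon-oxygen and a carbon-carbon single bond should release energy. The forecaster expected the bridged ring system and the plain alkyl aldehyde to keep that gain in check.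

The setting, unless another is named: electronic energy, ωB97M-V/def2-TZVP//B3LYP-D3(BJ)/def2-SVP, the gas phase, with a barrier measured from the separated molecules. The step has a barrier of 25.7 kcal/mol in electronic energy above the separated molecules at ωB97M-V/def2-TZVP//B3LYP-D3(BJ)/def2-SVP in the gas phase. On the height itself, the blind forecast of 32.0 kcal/mol for the barrier in electronic energy above the separated molecules at ωB97M-V/def2-TZVP//B3LYP-D3(BJ)/def2-SVP in the gas phase turned out 6.3 kcal/mol too high.

The two partners also form a complex at the reactant end of the path, and that minimum is a second starting point. From it the step has a barrier of 29.7 kcal/mol in electronic energy above the complex of the two partners at ωB97M-V/def2-TZVP//B3LYP-D3(BJ)/def2-SVP in the gas phase. The two zeros also stand apart at the level used for the geometries. Counted from the complex of the two partners the barrier in electronic energy at B3LYP-D3(BJ)/def2-SVP in the gas phase is 5.1 kcal/mol higher than counted from the separated molecules. One caution: in a basis of this size each partner borrows the other's basis functions once the two are close, which lowers the complex and the transition state by a few kcal/mol against the separated molecules (basis-set superposition).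

Next comes the choice of functional and basis set on fixed geometries. The barrier in electronic energy above the separated molecules in the gas phase, always with the saddle point and the minima on both sides as optimised at B3LYP-D3(BJ)/def2-SVP, comes to 20.2 kcal/mol at B3LYP-D3(BJ)/def2-SVP, 21.3 kcal/mol at PBE0-D3(BJ)/def2-TZVP, 26.2 kcal/mol at ωB97X-D/6-311+G(d,p), 24.3 kcal/mol at ωB97X-D/def2-SVP and 25.7 kcal/mol at ωB97M-V/def2-TZVP. Read as shifts, with B3LYP-D3(BJ)/def2-SVP as the reference, PBE0-D3(BJ)/def2-TZVP//B3LYP-D3(BJ)/def2-SVP gives a barrier, counted from the separated molecules, that is 1.1 kcal/mol higher, in electronic energy in the gas phase. In the same way, with B3LYP-D3(BJ)/def2-SVP as the reference, ωB97X-D/def2-SVP//B3LYP-D3(BJ)/def2-SVP gives a barrier, counted from the separated molecules, that is 4.1 kcal/mol higher, in electronic energy in the gas phase, and with B3LYP-D3(BJ)/def2-SVP as the reference, ωB97X-D/6-311+G(d,p)//B3LYP-D3(BJ)/def2-SVP gives a barrier, counted from the separated molecules, that is 6.0 kcal/mol higher, in electronic energy in the gas phase.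

Continuum solvent comes last. Going from the gas phase to a conductor-like polarizable continuum model of toluene at B3LYP-D3(BJ)/def2-SVP, in electronic energy, moves the barrier, counted from the separated molecules, by 0.8 kcal/mol: the two values count as about the same, and going from the gas phase to the SMD (solvation model based on density) continuum model of toluene at B3LYP-D3(BJ)/def2-SVP, in electronic energy, raises the barrier, counted from the separated molecules, by 1.8 kcal/mol. For the second solvent, going from the gas phase to a conductor-like polarizable continuum model of acetonitrile at B3LYP-D3(BJ)/def2-SVP, in electronic energy, raises the barrier, counted from the separated molecules, by 1.5 kcal/mol, and going from the gas phase to the SMD (solvation model based on density) continuum model of acetonitrile at B3LYP-D3(BJ)/def2-SVP, in electronic energy, raises the barrier, counted from the separated molecules, by 2.2 kcal/mol.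

What remains is where the step leads. The step ends with a reaction energy of -20.6 kcal/mol in electronic energy between the separate, relaxed molecules of the two sides at ωB97M-V/def2-TZVP//B3LYP-D3(BJ)/def2-SVP in the gas phase. The blind forecast of -18.0 kcal/mol for the reaction energy in electronic energy between the separate, relaxed molecules of the two sides at ωB97M-V/def2-TZVP//B3LYP-D3(BJ)/def2-SVP in the gas phase turned out 2.6 kcal/mol too high. The path has a reaction energy of -16.6 kcal/mol in electronic energy between the minima at the two ends of the path at ωB97M-V/def2-TZVP//B3LYP-D3(BJ)/def2-SVP in the gas phase. The same path shows a reaction energy of -13.9 kcal/mol in electronic energy between the minima at the two ends of the path at B3LYP-D3(BJ)/def2-SVP in the gas phase.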